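Let us look at what sits where on the board: `C[C:3]([CH:7]=[CH2:5])=[CH2:8].CC(C)C(=O)[CH:6]=[CH2:4]>>CC(C)C(=O)[C@H:6]1[CH2:8][C:3](C)=[CH:7][CH2:5][CH2:4]1`. In the first molecule, C3 carries a methyl group and is bonded to the methylene end C8, while C7 carries a hydrogen and is bonded to the other methylene end, C5. In the second molecule, C6 bears the ketone carbonyl and C4 is a methylene end. Reading across the arrow, C5-C4 forms and C8-C6 forms, so two new bonds close a ring of six carbons.

The step drawn here, read from left to right, is a Diels-Alder reaction.

The transition state on our board is endo, with the ketone carbonyl s-cis to the reacting C6-C4 double bond.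

What would one expect from these structures alone? The forecaster reasoned that the methyl group on C3 would make the diene a better partner for this alkene. The forecaster argued that the ketone on C6 would lower the empty orbital of the alkene. The endo, s-cis arrangement should lower the barrier somewhat. The forecaster reasoned that turning two pi bonds into two sigma bonds should make the step exothermic.

Now we turn to numbers. Unless the sentence names something else, read every energy as electronic energy at ωB97M-V/def2-TZVP on geometries from B3LYP-D3(BJ)/def2-SVP in the gas phase and every barrier as measured from the separated molecules.

How high is the saddle point? The calculation sets the climb at a 14.9 kcal/mol barrier above the separated molecules, in electronic energy at ωB97M-V/def2-TZVP//B3LYP-D3(BJ)/def2-SVP in the gas phase. The blind forecast of 18.5 kcal/mol for the barrier in electronic energy above the separated molecules at ωB97M-V/def2-TZVP//B3LYP-D3(BJ)/def2-SVP in the gas phase proved 3.6 kcal/mol too high.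

Zero-point energy brings us to a 16.8 kcal/mol barrier above the separated molecules, in electronic energy with zero-point energy at ωB97M-V/def2-TZVP//B3LYP-D3(BJ)/def2-SVP in the gas phase.

The enthalpy of activation is the enthalpy of the saddle point minus that of the separated reactants. For this kind of energy we write a 16.0 kcal/mol barrier above the separated molecules, in enthalpy at ωB97M-V/def2-TZVP//B3LYP-D3(BJ)/def2-SVP in the gas phase.

With the low modes treated apart, free energy comes to a 30.7 kcal/mol barrier above the separated molecules, in free energy (low modes after Grimme, 1 atm) at ωB97M-V/def2-TZVP//B3LYP-D3(BJ)/def2-SVP in the gas phase. Changing the standard state gives a 28.8 kcal/mol barrier above the separated molecules, in free energy (low modes after Grimme, 1 M) at ωB97M-V/def2-TZVP//B3LYP-D3(BJ)/def2-SVP in the gas phase.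

Now we keep the structures fixed and change the method. Level after level on the same structures (the saddle point and the minima on both sides, from B3LYP-D3(BJ)/def2-SVP), the barrier in electronic energy above the separated molecules in the gas phase reads 7.5 kcal/mol at B3LYP-D3(BJ)/def2-SVP, 17.9 kcal/mol at B3LYP/6-31G(d), 12.4 kcal/mol at M06-2X/6-311+G(d,p), 8.7 kcal/mol at PBE0-D3(BJ)/def2-TZVP and 14.9 kcal/mol at ωB97M-V/def2-TZVP.

Our last question is the surrounding medium. At B3LYP-D3(BJ)/def2-SVP, in electronic energy, a conductor-like polarizable continuum model of toluene in place of the gas phase moves the barrier, counted from the separated molecules, by 0.4 kcal/mol: the two values count as about the same.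

Where does the step lead? The step ends with a -38.8 kcal/mol reaction energy between the minima at the two ends of the path, in electronic energy at ωB97M-V/def2-TZVP//B3LYP-D3(BJ)/def2-SVP in the gas phase. We also have a -46.6 kcal/mol reaction energy between the separate, relaxed molecules of the two sides, in electronic energy at ωB97M-V/def2-TZVP//B3LYP-D3(BJ)/def2-SVP in the gas phase. The blind forecast of -38.0 kcal/mol for the reaction energy in electronic energy between the separate, relaxed molecules of the two sides at ωB97M-V/def2-TZVP//B3LYP-D3(BJ)/def2-SVP in the gas phase proved 8.6 kcal/mol too high.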